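Which bonds change in `C/[C:5](N)=[C:8](/C)C[C:1](O)=[O:6]>>C[C@:5]1(N)[O:6][C@:1]2(O)C[C@@:8]21C`, and how far apart do two kinds of calculation put its barrier? Let us take it from the drawing, atom by atom. C5 bears an amino group and a methyl group and is double-bonded to C8. C8 bears a second methyl group and a methylene carbon, and that methylene carbon links it to C1. C1 is the carbon of a carboxylic acid, holding a hydroxyl group and the carbonyl oxygen O6. The bonds that change in this step: a carbon-carbon bond forms, a carbon-oxygen bond forms, a carbon-carbon double bond becomes a single bond and a carbon-oxygen double bond becomes a single bond; the members of its class, steps that start from one molecule, drawn from a public data set and recomputed here, share this pattern. In the steps of one class the same bonds change and the same ones share an atom; the members have at most 9 non-hydrogen atoms.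

In this open-chain acid, the carbon-carbon bond that forms is C1-C8, a new bond between the acid carbon and the alkene carbon carrying the methylene link. The carbon-oxygen bond that forms is C5-O6, a new bond from the carbonyl oxygen to the carbon bearing the amino group. C5-C8 drops to a single bond, and C1-O6 drops to a single bond. At the saddle point C1, C8, C5 and O6 form a ring of four atoms. The product holds a three-membered ring of C1, C8 and the methylene carbon, fused along C1-C8 to a four-membered ring containing O6. C1 now bears both the hydroxyl group and O6, and C5 bears both the amino group and O6.

Geometries from B3LYP-D3(BJ)/def2-SVP; on them electronic energies in the gas phase, barriers from the minimum at the reactant end of the path. This step's barrier reads 62.9 kcal/mol at B3LYP/def2-SVP and 62.4 kcal/mol at B3LYP-D3(BJ)/def2-SVP, a move by -0.5 kcal/mol. In its class, 118 steps computed alike, the same change comes to -0.4 kcal/mol in the median and to between -0.9 kcal/mol and +0.4 kcal/mol in eight of ten: this step lies inside that span. In the median the class hardly moves, by -0.4 kcal/mol: what matters is the allowance; take the barrier at B3LYP/def2-SVP of a next step computed alike and add the median of its class; the barrier at B3LYP-D3(BJ)/def2-SVP should lie within 0.8 kcal/mol of that: the sum lay that near in eight of ten or more of the steps counted. Left as it stands, this step's 62.9 kcal/mol at B3LYP/def2-SVP lies 0.5 kcal/mol from its barrier at B3LYP-D3(BJ)/def2-SVP; the class's median added gives a sum of 62.5 kcal/mol, 0.1 kcal/mol away: within the allowance. This step is itself among the 118 steps counted.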